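I look at the drawing before anything else. One molecule is `[CH:3]#[N+:5][CH2-:8]`. C3 carries one hydrogen and is triple-bonded to the positive N5. C8 is a methylene end with the formal negative charge, and it also sits on N5. The other molecule is `CNC(=O)[CH:7]=[CH2:6]`. C7 carries the amide group. C6 is a bare methylene end.

Each molecule has two ends. That gives me two ways to join them. Path 2 is `[CH:3]#[N+:5][CH2-:8].CNC(=O)[CH:7]=[CH2:6]>>CNC(=O)[C@H:7]1[CH:3]=[N:5][CH2:8][CH2:6]1`. Here C3-C7 forms and C8-C6 forms. C7, with its amide group, ends up bonded to C3, the imine carbon of the product. Path 1 is `[CH:3]#[N+:5][CH2-:8].CNC(=O)[CH:7]=[CH2:6]>>CNC(=O)[C@H:7]1[CH2:8][N:5]=[CH:3][CH2:6]1`. Here C3-C6 forms and C8-C7 forms. This time C7 ends up bonded to the methylene carbon C8. Both products are drawn with a five-membered ring. On either path two bonds form, C3-N5 drops to a double bond, and C7-C6 drops to a single bond.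

Which way should it go? The forecaster reasoned that C6 would be the better acceptor end of the alkene. It reasoned that the bent ylide would have its largest filled-orbital lobe at C3. The forecaster thought that C3 would be the more nucleophilic end. The forecaster reasoned that path 1 would pair these two ends. The forecaster argued that path 2 would pair the less nucleophilic C8 with C6. The forecaster expected that path 1 would have the lower barrier, and that the gap would be clear.

Energies are given in electronic energy at ωB97M-V/def2-TZVP//B3LYP-D3(BJ)/def2-SVP in the gas phase and a barrier is counted from the separated molecules, unless something else is named. The blind forecast that path 1 would have the lower barrier holds: the barrier in electronic energy above the separated molecules at ωB97M-V/def2-TZVP//B3LYP-D3(BJ)/def2-SVP in the gas phase on path 1, 1.4 kcal/mol, is lower than that on path 2, 2.6 kcal/mol. On the size of the gap, the blind forecast of 2.5 kcal/mol for the gap by which path 1 would lie below the other, both barriers taken in electronic energy above the separated molecules at ωB97M-V/def2-TZVP//B3LYP-D3(BJ)/def2-SVP in the gas phase, came out 1.3 kcal/mol too large, which counts as a hit.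

Next I want the geometry of each saddle point. By bond order is meant the Wiberg bond order in the IAO basis, at B3LYP-D3(BJ)/def2-SVP. I take path 2. C3-C7 at the transition state of path 2, 2.49 Å, is longer than C8-C6, 2.38 Å. C3-C7 has covered 20% of the way to its product bond order at the transition state of path 2, and C8-C6 has covered 27% of the way to its product bond order.

Now I turn to path 1, where the ends are paired the other way round. C8-C7 at the transition state of path 1, 2.68 Å, is longer than C3-C6, 2.30 Å. C3-C6 has covered 28% of the way to its product bond order at the transition state of path 1, and C8-C7 has covered 18% of the way to its product bond order.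

Where do the two saddle points stand on their paths? The transition state is early in both paths.

I am ready to commit to a verdict on the fork. Path 1 is favoured over path 2, of the paths computed. In numbers, the barrier in electronic energy above the separated molecules at ωB97M-V/def2-TZVP//B3LYP-D3(BJ)/def2-SVP in the gas phase of path 2 lies 1.2 kcal/mol above that of path 1.

What about the two products? The reaction energy in electronic energy between the separate, relaxed molecules of the two sides at ωB97M-V/def2-TZVP//B3LYP-D3(BJ)/def2-SVP in the gas phase on path 1, -76.7 kcal/mol, is lower than that on path 2, -75.5 kcal/mol.

I take one last look at the two barriers. The barrier in electronic energy above the separated molecules at B3LYP-D3(BJ)/def2-SVP in the gas phase on path 2, 0.1 kcal/mol, is higher than that on path 1, -1.0 kcal/mol.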